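`O=C1CC[N+:6](=[CH2:1])[N-:8]1.COC[C:7]#[CH:4]>>COC[C:7]1=[CH:4][N:8]2C(=O)CC[N:6]2[CH2:1]1`

`O=C1CC[N+:6](=[CH2:1])[N-:8]1.FC(F)(F)[C:7]#[CH:4]>>O=C1CC[N:6]2[CH2:1][C:7](C(F)(F)F)=[CH:4][N:8]12`

The pair shown is made of two reactions of a single class: each time, from left to right as drawn, a 1,3-dipolar cycloaddition of an azomethine imine to an alkyne.

In the methoxymethyl member and the trifluoromethyl member alike, the left-hand side holds the same azomethine imine: a five-membered ring of a carbonyl carbon, two methylene carbons, N6 and N8. Positively charged N6 carries the exocyclic methylene carbon C1 through a double bond, and negatively charged N8 is bonded to N6 and the carbonyl carbon. Its partner on the left is a terminal alkyne, with the triple bond C7-C4, a hydrogen on C4 and the varied group on C7. The right-hand side of each reaction is one neutral molecule with two five-membered rings sharing the N6-N8 bond. Two bonds are new there, C1-C7 and N8-C4, and they close the ring through N6, C1, C7, C4 and N8. No pair of bonded atoms comes apart: C1-N6 drops to a single bond, and C7-C4, triple on the left, is a double bond on the right. The one group changed stands on C7: a methoxymethyl group in the methoxymethyl member, a trifluoromethyl group in the trifluoromethyl member. On each side that group is bonded directly to C7, an atom whose bonds change.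

Both reaction energies are defined alike: the difference between the separate, relaxed molecules of the two sides, with the left-hand side subtracted; neither the kind of energy nor the level changes: each number is an electronic reaction energy at B3LYP-D3(BJ)/def2-SVP; which member has the lower, that is the more negative, reaction energy is said only for differences above 1.0 kcal/mol; the four numbers rest on the structures optimised in the gas phase.

In the gas phase the reaction energy of the methoxymethyl member is -63.1 kcal/mol and that of the trifluoromethyl member -68.7 kcal/mol: the trifluoromethyl member is lower in reaction energy by 5.6 kcal/mol.

Taken in a conductor-like polarizable continuum model of acetonitrile, the reaction energy is -54.5 kcal/mol in the methoxymethyl member's case and -60.7 kcal/mol in the trifluoromethyl member's: the trifluoromethyl member is lower in reaction energy by 6.2 kcal/mol.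

Run the trifluoromethyl member's reaction forwards and the methoxymethyl member's backwards, on paper: the energy of that exchange is the trifluoromethyl member's reaction energy less the methoxymethyl member's.

From the gas phase to the conductor-like model of acetonitrile, +8.6 kcal/mol is the shift of the methoxymethyl member's reaction energy and +8.0 kcal/mol that of the trifluoromethyl member's; the difference reads -5.6 kcal/mol in the gas phase and -6.2 kcal/mol in the conductor-like model of acetonitrile and so changes by 0.6 kcal/mol.

For 263 counted pairs from 257 reactions of the class, a pair's difference changes by a median of 0.6 kcal/mol, against 5.7 kcal/mol for a reaction energy alone, both as sizes; in eight pairs out of ten the change is 1.3 kcal/mol or less; 197 pairs can be ranked in the gas phase, and in the conductor-like model of acetonitrile the ranking is unchanged in 179, reversed in none and lost, as too close, in 18; this pair was itself counted for the class.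

For one more pair from the class, estimate the difference in the conductor-like model of acetonitrile by the one in the gas phase; eight times out of ten the two lie within 1.3 kcal/mol; the ranking is kept in 179 of 197 ranked pairs; single reaction energies are shifted at least twice as much, 5.7 kcal/mol against 0.6 kcal/mol in the median; agreement between the two settings is counted; the accuracy of the continuum model is a separate matter.

This pair: a change of 0.6 kcal/mol in the difference, within the 1.3 kcal/mol that covers eight pairs in ten; the trifluoromethyl member stays the lower member, in the gas phase and in the conductor-like model of acetonitrile.

How often such an estimate holds was counted on some computed cases of the class; for further cases it may hold less often.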